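The forecaster could see the structures of the two molecules, the bonds that change, the level and the medium, and it could see no number of the calculation. Barrier, lengths and the look of the transition state were all left for it to reason out. The drawing before it was this: `C[C:8](C)=[S+:7][O-:1].CC(=O)N(C)C[C:9]#[CH:4]>>CC(=O)N(C)C[C:9]1=[CH:4][C:8](C)(C)[S:7][O:1]1`.

The step drawn here, read from left to right, is a 1,3-dipolar cycloaddition of a sulfine (a thiocarbonyl oxide) to an alkyne.

Partner A is `C[C:8](C)=[S+:7][O-:1]`, which bears O1, S7 and C8, and partner B is `[CH:4]#[C:9]CN(C)C(C)=O`, which bears C4 and C9. What does the drawing itself say? Partner A carries two methyl groups on C8, a formal positive charge on S7 and a formal negative charge on O1. Partner B has a triple bond between C4 and C9. C4 is the terminal carbon and bears a hydrogen, and C9 carries the methylene arm joined to the amide nitrogen. Two bonds form, C8-C4 and O1-C9, and they close a five-membered ring of O1, S7, C8, C4 and C9. C8-S7 drops to a single bond, and the triple bond between C4 and C9 becomes a double bond in the ring.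

How high might the barrier be? The forecaster reasoned that a triple bond would be a less willing partner than a double bond. It expected the two methyl groups on C8 to add to the barrier. It judged that the barrier would lie above the low values of dipoles with no such methyl groups.

How long might the two new bonds be at the transition state? The forecaster thought that the carbon-carbon bond would be the stronger partial bond. It expected the carbon-oxygen bond to trail that one and to be the longer of the two.

What might the transition state look like? The forecaster pictured both new bonds still far from their final lengths. It pictured the alkyne as only partly bent. It concluded that the transition state would be central.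

How high is the barrier, then? Energies are given in electronic energy at B3LYP-D3(BJ)/def2-TZVP//B3LYP-D3(BJ)/def2-SVP in the gas phase, unless something else is named, and a barrier is counted from the separated molecules. For this step the calculation gives an 18.8 kcal/mol barrier in electronic energy above the separated molecules at B3LYP-D3(BJ)/def2-TZVP//B3LYP-D3(BJ)/def2-SVP in the gas phase. The blind forecast of 24.0 kcal/mol for the barrier in electronic energy above the separated molecules at B3LYP-D3(BJ)/def2-TZVP//B3LYP-D3(BJ)/def2-SVP in the gas phase lies 5.2 kcal/mol over the calculated value.

What does the whole step come to? It comes with a reaction energy of -44.2 kcal/mol in electronic energy between the separate, relaxed molecules of the two sides at B3LYP-D3(BJ)/def2-TZVP//B3LYP-D3(BJ)/def2-SVP in the gas phase.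

How many stages does the path pass through? Along the path the bonds change in one stage.

Which pairing of frontier orbitals stands closest? Partner A has the HOMO of partner A at -6.4 eV at B3LYP-D3(BJ)/def2-SVP and the LUMO of partner A at -1.8 eV at B3LYP-D3(BJ)/def2-SVP. Partner B has the HOMO of partner B at -6.7 eV at B3LYP-D3(BJ)/def2-SVP and the LUMO of partner B at 0.4 eV at B3LYP-D3(BJ)/def2-SVP. The gap from the HOMO of partner B to the LUMO of partner A at B3LYP-D3(BJ)/def2-SVP, 5.0 eV, is smaller than the gap from the HOMO of partner A to the LUMO of partner B at B3LYP-D3(BJ)/def2-SVP, 6.8 eV.

What are the new bonds like at the saddle point? The optimised structure has C8-C4 measuring 2.17 Å at the transition state. The forecast of 2.22 Å for C8-C4 is 0.05 Å longer than the calculated value and counts as a hit. On the oxygen side the structure has O1-C9 measuring 2.21 Å. The forecast of 2.32 Å for O1-C9 is 0.11 Å longer than the calculated value and counts as a hit. At the product end the path shows C8-C4 measuring 1.51 Å at the product end of the path and O1-C9 measuring 1.36 Å.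

What happens to the charges on the atoms that make the new bonds? Charges are IAO charges and bond orders are Wiberg bond orders in the IAO basis, at B3LYP-D3(BJ)/def2-SVP. On the oxygen the path has a charge of -0.81 e on O1 at the reactant end of the path and a charge of -0.73 e on O1 at the transition state. The methyl-bearing carbon shows a charge of -0.16 e on C8 at the reactant end of the path and a charge of -0.08 e on C8 at the transition state. The terminal alkyne carbon has a charge of -0.25 e on C4 at the reactant end of the path and a charge of -0.26 e on C4 at the transition state. Its neighbour shows a charge of -0.03 e on C9 at the reactant end of the path and a charge of 0.03 e on C9 at the transition state.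

How far have the bonds come? The new bonds show a C8-C4 bond order of 0.36 and an O1-C9 bond order of 0.27. Inside the two partners the same structure shows a C8-S7 bond order of 1.28, a C4-C9 bond order of 2.48 and an S7-O1 bond order of 1.15. C8-C4 has made 36% of its change in bond order, and O1-C9 has made 25% of its change in bond order. On average the two forming bonds stand at 30% of their change in bond order. The blind forecast that the transition state would be central does not hold: this is an early transition state.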